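`O=c1o[cH:7][cH:5][cH:8][c:2]1F.CC(C)(C)[C:3]#[CH:4]>>CC(C)(C)[C:3]1=[CH:4][C@@H:7]2OC(=O)[C@@:2]1(F)[CH:8]=[CH:5]2`

`O=c1o[cH:7][cH:5][cH:8][c:2]1F.FC(F)(F)c1ccc([C:3]#[CH:4])cc1>>O=C1O[C@@H:7]2[CH:5]=[CH:8][C@@:2]1(F)[C:3](c1ccc(C(F)(F)F)cc1)=[CH:4]2`

Taken from left to right as drawn, the one reaction is a Diels-Alder reaction of a 2-pyrone with an alkyne and so is the other.

Same in both members: the left-hand side holds the fluorinated pyrone `O=c1o[cH:7][cH:5][cH:8][c:2]1F`, a six-membered ring that runs from the carbonyl carbon through the ring oxygen to C7, C5, C8 and C2, with fluorine on C2. Its partner is a terminal alkyne with C3 triple-bonded to C4 and hydrogen on C4: `C#CC(C)(C)C` in the tert-butyl member, `C#Cc1ccc(C(F)(F)F)cc1` in the 4-(trifluoromethyl)phenyl member. The right-hand side is one molecule each time: `CC(C)(C)C1=C[C@H]2C=C[C@]1(F)C(=O)O2` for the tert-butyl member, `O=C1O[C@@H]2C=C[C@@]1(F)C(c1ccc(C(F)(F)F)cc1)=C2` for the 4-(trifluoromethyl)phenyl member.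

Bond changes, the same for both members: the right-hand side has two bonds that the left-hand side lacks, C2-C3 and C7-C4. None of the bonds between labelled atoms is gone. C2-C8 drops to a single bond, and so does C5-C7. C8-C5 rises to a double bond. C3-C4 is triple on the left and double on the right. C2, C3, C4, C7, C5 and C8 now make a six-membered carbon ring, and the carbonyl carbon and ring oxygen form a two-atom bridge between C2 and C7.

The changed group is the one on C3: tert-butyl in one member, 4-(trifluoromethyl)phenyl in the other. On both sides it sits directly on C3, an atom whose bonds change. On the left, C3 is the alkyne carbon; on the right, it is the ring carbon bonded to C2 and double-bonded to C4. In the 4-(trifluoromethyl)phenyl member, a carbon of the benzene ring binds to C3, and the trifluoromethyl group stands on the ring position opposite that carbon.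

For both members the reaction energy is taken between the separate, relaxed molecules of the two sides, right-hand side less left-hand side; the four numbers rest on the structures optimised at B3LYP-D3(BJ)/def2-SVP, on which the harmonic frequencies are computed at the same level; lower means further towards the negative; at 1.0 kcal/mol or less apart, two reaction energies are too close to call; the four reaction energies are computed at B3LYP-D3(BJ)/def2-SVP for the gas phase; free energy is meant at 298.15 K, with each molecule as an ideal gas at 1 atm; both reactions join two molecules into one; the entropy lost with the free motion of two molecules enters only the free energy, with a plus sign.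

In electronic energy the reaction energy of the tert-butyl member is -39.2 kcal/mol and that of the 4-(trifluoromethyl)phenyl member -37.4 kcal/mol: the tert-butyl member is lower in reaction energy by 1.8 kcal/mol.

The tert-butyl member has a reaction energy of -21.1 kcal/mol in free energy, the 4-(trifluoromethyl)phenyl member one of -20.1 kcal/mol; the two differ by 1.0 kcal/mol: too close to call.

The difference, the 4-(trifluoromethyl)phenyl member's reaction energy less the tert-butyl member's, is itself a reaction energy: that of a formal exchange, the 4-(trifluoromethyl)phenyl member's reaction run forwards and the tert-butyl member's run backwards.

Between electronic energy and free energy the shifts in reaction energy are +18.1 kcal/mol for the tert-butyl member, +17.3 kcal/mol for the 4-(trifluoromethyl)phenyl member; the difference between the two changes by 0.8 kcal/mol, from +1.8 kcal/mol to +1.0 kcal/mol.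

For this class the count runs over 533 pairs, which draw on 315 reactions: this change of the kind of energy shifts a reaction energy by 17.9 kcal/mol and the difference within a pair by 0.6 kcal/mol, median sizes; in eight pairs out of ten the difference changes by at most 1.9 kcal/mol; 414 pairs can be ranked in electronic energy, and in free energy the ranking is unchanged in 359, reversed in 2 and lost, as too close, in 53; this pair is part of that count.

For a pair of the class that was not counted, estimate the difference in free energy by the one in electronic energy; eight times out of ten the two lie within 1.9 kcal/mol; the ranking is kept in 359 of 414 ranked pairs; single reaction energies are shifted at least twice as much, 17.9 kcal/mol against 0.6 kcal/mol in the median; agreement between the two settings is counted; the accuracy of the harmonic treatment is a separate matter.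

For this pair the rule is off by 0.8 kcal/mol, a miss within the 1.9 kcal/mol that covers eight pairs in ten; and a ranking is possible in electronic energy (the tert-butyl member lower) but not in free energy.

How often such an estimate holds was counted on some computed cases of the class; for further cases it may hold less often.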